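`C[C:1]1=[CH:11][CH2:4][C:5](c2c(F)c(F)c(F)c(F)c2F)=[CH:6][CH2:7]1`

Both reacting ring carbons stand beside a substituted carbon. C7 bears H7 and is joined to C1, which carries the methyl group; C4 bears H4 and is joined to C5, which carries the pentafluorophenyl group. C1 is double-bonded to C11 and C5 to C6, while C11 links to C4 and C6 links to C7, so the six-membered ring holds two double bonds set apart by two saturated carbons. Each of C7 and C4 also bears a second hydrogen, which has no part in the drawn change.

The step as drawn is `C[C:1]1=[CH:11][CH2:4][C:5](c2c(F)c(F)c(F)c(F)c2F)=[CH:6][CH2:7]1>>C[c:1]1[cH:11][cH:4][c:5](-c2c(F)c(F)c(F)c(F)c2F)[cH:6][cH:7]1.[H][H]`. The step drawn here, read from left to right, is a loss of dihydrogen from a cyclohexa-1,4-diene to an arene. Two bonds break, H4-C4 and C7-H7, and one forms, H4-H7. The drawn product has an unbroken arene ring through C1, C11, C4, C5, C6 and C7, with the methyl group and the pentafluorophenyl group still on C1 and C5.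

From these structures the forecaster reasoned that the two hydrogens would leave as one molecule in a single motion. It expected one transition state and no intermediate on the way. The forecaster argued that the pentafluorophenyl group on C5 would stabilize negative charge building at C4 as H4 left. The forecaster expected H4-C4 to lengthen first, with H4-H7 forming only once both carbon-hydrogen bonds were stretched. It reasoned that the gain of the arene ring would come only as the hydrogens departed, so the transition state should lie midway. The forecaster thought that the methyl group and the pentafluorophenyl group would lower the barrier at the margins, and it guessed a value for it.

What the calculation finds can now be followed from the reactant end. For the climb along the path, unless something else is named, an energy here is an electronic energy at B3LYP-D3(BJ)/def2-SVP in the gas phase, and a barrier is counted from the minimum at the reactant end of the path. The bond orders are of Wiberg's kind, in the IAO basis and the charges are IAO charges. Consider H4 on C4 and H7 on C7: 1% into the stretch of the path in which the bonds change, the electronic energy at B3LYP-D3(BJ)/def2-SVP in the gas phase stands at 20.7 kcal/mol above the minimum at the reactant end of the path; H4-H7 is 1.62 Å long (bond order 0.04), H4-C4 is 1.15 Å long (0.87), C7-H7 is 1.15 Å long (0.86).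

Where does the transition state lie? The transition state comes at 35% of the stretch of the path in which the bonds change. The blind forecast that the transition state would be central holds: judged by how far the bond changes have come, the transition state is central. The height of that saddle point comes out as a 46.3 kcal/mol barrier in electronic energy above the minimum at the reactant end of the path at B3LYP-D3(BJ)/def2-SVP in the gas phase. Beside it stands a 50.6 kcal/mol barrier in electronic energy above the minimum at the reactant end of the path at ωB97M-V/def2-TZVP//B3LYP-D3(BJ)/def2-SVP in the gas phase. On the height itself, the blind forecast of 42.0 kcal/mol for the barrier in electronic energy above the minimum at the reactant end of the path at B3LYP-D3(BJ)/def2-SVP in the gas phase lies 4.3 kcal/mol under the calculated value.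

And do C7-H7 and H4-C4 change together or one after the other? Along the path C7-H7 and H4-C4 change together. For the bond that forms, H4-H7 is half changed at 39% of the stretch of the path in which the bonds change, and H4-C4 is half changed at 35% of that stretch. The blind forecast that H4-C4 would change before H4-H7 along the path stays open: the calculation does not settle it. As for the shape of the whole path, the forecast that the path would run in one stage holds: the path runs in one stage.

Return to the same atoms, H4, H7, C7 and C4: 96% into the stretch of the path in which the bonds change, the electronic energy at B3LYP-D3(BJ)/def2-SVP in the gas phase stands at 22.7 kcal/mol above the minimum at the reactant end of the path; H4-H7 is 0.77 Å long (bond order 0.93), H4-C4 is 2.10 Å long (0.05), C7-H7 is 2.10 Å long (0.05). The point at 96% of that stretch is not the path's end: its energy stands 24.4 kcal/mol above the minimum at the product end of the path. The calculation gives a -1.7 kcal/mol reaction energy in electronic energy between the minima at the two ends of the path at B3LYP-D3(BJ)/def2-SVP in the gas phase.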